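One bond has to be made and one broken on the way from `[CH2:6]=[CH:7][CH2:5][O:1][c:10]1cc[c:4](-c2cccc(Cl)c2)[cH:9][cH:11]1` to `[CH2:5]=[CH:7][CH2:6][C@H:11]1[CH:9]=[C:4](c2cccc(Cl)c2)C=C[C:10]1=[O:1]`: C11-C6 forms and O1-C5 breaks. C6 is the terminal methylene carbon of the allyl group, C5 is the methylene carbon on oxygen, and C11 is a ring carbon next to C10, the carbon that bears O1. C4, which carries the chlorophenyl group, stands opposite C10 in the ring. The remaining bonds change only in order. C10-O1 rises to a double bond, and C5-C7 rises to a double bond. C7-C6 drops to a single bond, C11-C10 drops to a single bond, and C11-C9 drops to a single bond, while C9-C4 rises to a double bond. The product is a six-membered ring ketone in which C11 carries the allyl group through C6.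

At the saddle point, six of the eight labelled atoms form a ring, boat in shape, and a bond that changes lies outside it. That saddle point and the minima on both sides were optimised at B3LYP-D3(BJ)/def2-SVP in the gas phase; every other level here is a single point on those geometries. What does each change of level do to the barrier? How high is the barrier at each level, and how large is the reaction energy?

Throughout, energies are given in electronic energy at B3LYP-D3(BJ)/def2-SVP in the gas phase, unless something else is named, and a barrier is counted from the reactant at its lowest located minimum.

The shifts come first, counted from the geometry's own level. Two of the other levels keep its basis set and name another functional. For the first of them, in electronic energy in the gas phase, the change from B3LYP-D3(BJ)/def2-SVP to PBE0-D3(BJ)/def2-SVP//B3LYP-D3(BJ)/def2-SVP raises the barrier, counted from the reactant at its lowest located minimum, by 4.0 kcal/mol. For the second, in electronic energy in the gas phase, the change from B3LYP-D3(BJ)/def2-SVP to ωB97X-D/def2-SVP//B3LYP-D3(BJ)/def2-SVP raises the barrier, counted from the reactant at its lowest located minimum, by 8.8 kcal/mol. The remaining two levels share one functional and differ in basis set. In the calculation, in electronic energy in the gas phase, the change from B3LYP-D3(BJ)/def2-SVP to M06-2X/6-31G(d)//B3LYP-D3(BJ)/def2-SVP raises the barrier, counted from the reactant at its lowest located minimum, by 9.4 kcal/mol. For the last level, in electronic energy in the gas phase, the change from B3LYP-D3(BJ)/def2-SVP to M06-2X/6-311+G(d,p)//B3LYP-D3(BJ)/def2-SVP raises the barrier, counted from the reactant at its lowest located minimum, by 7.3 kcal/mol.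

Now the barriers themselves, in the same order. The geometry's own level gives the step a barrier of 38.1 kcal/mol in electronic energy above the reactant at its lowest located minimum at B3LYP-D3(BJ)/def2-SVP in the gas phase. The first single point gives a barrier of 42.2 kcal/mol in electronic energy above the reactant at its lowest located minimum at PBE0-D3(BJ)/def2-SVP//B3LYP-D3(BJ)/def2-SVP in the gas phase. The second has a barrier of 46.9 kcal/mol in electronic energy above the reactant at its lowest located minimum at ωB97X-D/def2-SVP//B3LYP-D3(BJ)/def2-SVP in the gas phase. The third carries a barrier of 47.6 kcal/mol in electronic energy above the reactant at its lowest located minimum at M06-2X/6-31G(d)//B3LYP-D3(BJ)/def2-SVP in the gas phase. The fourth comes out with a barrier of 45.5 kcal/mol in electronic energy above the reactant at its lowest located minimum at M06-2X/6-311+G(d,p)//B3LYP-D3(BJ)/def2-SVP in the gas phase.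

The reaction energies of the same step stand in the same order. For `C=CC[C@H]1C=C(c2cccc(Cl)c2)C=CC1=O` against `C=CCOc1ccc(-c2cccc(Cl)c2)cc1`, the calculation puts a reaction energy of 11.4 kcal/mol in electronic energy between the separate, relaxed molecules of the two sides at B3LYP-D3(BJ)/def2-SVP in the gas phase. The first single point yields a reaction energy of 11.2 kcal/mol in electronic energy between the separate, relaxed molecules of the two sides at PBE0-D3(BJ)/def2-SVP//B3LYP-D3(BJ)/def2-SVP in the gas phase. The second yields a reaction energy of 10.0 kcal/mol in electronic energy between the separate, relaxed molecules of the two sides at ωB97X-D/def2-SVP//B3LYP-D3(BJ)/def2-SVP in the gas phase. The third has a reaction energy of 13.2 kcal/mol in electronic energy between the separate, relaxed molecules of the two sides at M06-2X/6-31G(d)//B3LYP-D3(BJ)/def2-SVP in the gas phase. The fourth carries a reaction energy of 11.5 kcal/mol in electronic energy between the separate, relaxed molecules of the two sides at M06-2X/6-311+G(d,p)//B3LYP-D3(BJ)/def2-SVP in the gas phase.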